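The ring in which the bonds change holds five reacting atoms at the transition state of `COC(=O)C[N+:6](=[CH2:4])[O-:2].N#C[C:1]#[C:8]C#N>>COC(=O)C[N:6]1[CH2:4][C:1](C#N)=[C:8](C#N)[O:2]1`: C4, N6, O2, C8 and C1, in that order around.

Left partner, atom by atom. It is a nitrone: N6 carries the formal plus charge and has a double bond to the methylene carbon C4 and a single bond to O2, which carries the formal minus charge. The third substituent on N6 is a methylene arm ending in the methyl ester group, and this arm is no part of the ring.

Right partner: dicyanoacetylene. C1 and C8 are the two carbons of the triple bond, and each carries one cyano group. C1 and C8 bear the same group, so the two ways of pairing them with the ends of the nitrone give one and the same product. As labelled, C4 pairs with C1 and O2 pairs with C8.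

Now the bookkeeping across the arrow. Two bonds form in this step, C4-C1 and O2-C8. N6-O2 is drawn as a single bond on both sides. In the product N6 is neutral and has three single bonds, to C4, to O2 and to the ester arm. O2 is neutral too, with single bonds to N6 and C8. C4 is now a ring methylene, bonded to N6 and C1. C1 and C8 keep their cyano groups and share the double bond of the ring. The product therefore holds a five-membered ring with nitrogen and oxygen side by side. Every atom of both partners ends up in this one product, and nothing leaves.

No structure was relaxed in a solvent: each number there rests on single points at the gas-phase geometries and is set against the gas phase; energies are electronic, at B3LYP-D3(BJ)/def2-SVP, the barrier counted from the complex of the two partners; 0.5 kcal/mol or less counts as about the same. The calculation finds a barrier of 8.5 kcal/mol in the gas phase. With the conductor-like model, acetonitrile lowers the barrier by 1.4 kcal/mol; toluene lowers it by 0.7 kcal/mol. The ester group on the arm at N6 and the cyano groups on C1 and C8 are drawn the same on both sides of the arrow. With SMD, acetonitrile lowers the barrier by 1.9 kcal/mol; toluene lowers it by 1.0 kcal/mol. The conductor-like model and SMD lie within 0.5 kcal/mol of each other in the barrier, for each solvent. By charge is meant the IAO charge. The labelled atoms are the methylene carbon C4, the nitrogen N6 and the oxygen O2 of the nitrone and the two alkyne carbons C1 and C8; at them C4-C1 and O2-C8 form, C4-N6 drops to a single bond and C1-C8 drops to a double bond. At the transition state the labelled atoms bear 0.16 e less charge, signs aside, than at the reactant end of the path. Take 100 steps computed alike whose labelled atoms bear over 0.10 e less charge, signs aside, at the transition state: acetonitrile in the conductor-like model lowers the barrier in 31 of them, leaves it about the same in 37 and raises it in 32; this step is among the 31 with the lower barrier; in SMD acetonitrile lowers this step's barrier.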